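Notes to self on one step: `C1CC[S:4]CC1.C/C=C/[CH2:3][Cl:8]>>C/C=C/[CH2:3][S+:4]1CCCCC1.[Cl-:8]`.

The forecaster's first thought on seeing these structures was that S4 would attack C3 from the side opposite to Cl8. As drawn, from left to right, this step is a bimolecular alkylation of a sulfide by an alkyl halide to a sulfonium salt. Partner A is `C1CC[S:4]CC1`, which bears S4, and partner B is `C/C=C/[CH2:3][Cl:8]`, which bears C3 and Cl8. The ring of partner A has six atoms, five carbons and one sulfur. In partner B, C3 is a methylene carbon that carries Cl8 and is bonded to one end of the double bond, and the other end of that double bond carries a methyl group. Two bonds change: S4-C3 forms and C3-Cl8 breaks. Both reactants are neutral, while the product side has a positive formal charge on S4 and a free chloride anion.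

The forecaster pictured neutral molecules becoming an ion pair along the path. It argued that a polar continuum should stabilise the transition state relative to the separated neutral molecules. The forecaster reasoned that the double bond next to C3 would overlap with the forming and breaking bonds at the transition state. That overlap should delocalise the partial positive charge on C3. It thought of the ring sulfide as a soft, moderately good nucleophile. It judged chloride an adequate leaving group but not an excellent one. From these points the forecaster inferred a figure for the barrier. For the geometry, the forecaster reasoned that with a neutral nucleophile and a departing anion the bond breaking should be somewhat advanced. The new bond should still be rather long at that point. The forecaster inferred a length for S4-C3 and one for C3-Cl8 from this. It assumed that the allylic stabilisation would keep the structure from being strongly product-like. It concluded that the transition state would be central.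

Now the calculation, beginning with its convention: the level is ωB97M-V/def2-TZVP//B3LYP-D3(BJ)/ma-def2-SVP (with p functions on hydrogen) in a conductor-like polarizable continuum model of acetonitrile and the energies are given in electronic energy, unless something else is named; a barrier is counted from the separated molecules; the geometries were optimised in that medium too. The frontier orbitals are the place to start: the HOMO of partner A at -6.2 eV at B3LYP-D3(BJ)/ma-def2-SVP (with p functions on hydrogen) faces the LUMO of partner B at -0.8 eV at B3LYP-D3(BJ)/ma-def2-SVP (with p functions on hydrogen). The gap from the HOMO of partner A to the LUMO of partner B at B3LYP-D3(BJ)/ma-def2-SVP (with p functions on hydrogen), 5.4 eV, is smaller than the gap from the HOMO of partner B to the LUMO of partner A at B3LYP-D3(BJ)/ma-def2-SVP (with p functions on hydrogen), 7.6 eV.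

What does it cost to reach the saddle point, and what comes back from the contact between the partners? The 0.1 kcal/mol of electronic energy to distort partner A, the 13.5 kcal/mol of electronic energy to distort partner B and the electronic interaction energy of -9.2 kcal/mol between them add up to the barrier of 4.4 kcal/mol in electronic energy above the separated molecules at B3LYP-D3(BJ)/ma-def2-SVP (with p functions on hydrogen) in a conductor-like polarizable continuum model of acetonitrile.

How high is the climb in the end? The calculation gives a 16.0 kcal/mol barrier in electronic energy above the separated molecules at ωB97M-V/def2-TZVP//B3LYP-D3(BJ)/ma-def2-SVP (with p functions on hydrogen) in a conductor-like polarizable continuum model of acetonitrile. The blind forecast of 18.0 kcal/mol for the barrier in electronic energy above the separated molecules at ωB97M-V/def2-TZVP//B3LYP-D3(BJ)/ma-def2-SVP (with p functions on hydrogen) in a conductor-like polarizable continuum model of acetonitrile lies 2.0 kcal/mol over the calculated value and counts as a hit. For the whole step there is a reaction energy of -2.8 kcal/mol in electronic energy between the separate, relaxed molecules of the two sides at ωB97M-V/def2-TZVP//B3LYP-D3(BJ)/ma-def2-SVP (with p functions on hydrogen) in a conductor-like polarizable continuum model of acetonitrile.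

On to the geometry. Take the carbon-chlorine bond: the path has C3-Cl8 at 1.86 Å at the reactant end of the path and C3-Cl8 at 2.50 Å at the transition state. The forecast of 2.35 Å for C3-Cl8 is 0.15 Å shorter than the calculated value and counts as a hit. For the new sulfur-carbon bond the optimised structures have S4-C3 at 1.86 Å at the product end of the path and S4-C3 at 2.74 Å at the transition state. The forecast of 2.45 Å for S4-C3 is 0.29 Å shorter than the calculated value. The three atoms involved make an angle S4-C3-Cl8 of 160° at the transition state.

How far has each bond come? Charges are IAO charges and bond orders are Wiberg bond orders in the IAO basis, at B3LYP-D3(BJ)/ma-def2-SVP (with p functions on hydrogen). The saddle point carries an S4-C3 bond order of 0.23 at the transition state and a C3-Cl8 bond order of 0.33. S4-C3 has covered 25% of the way to its product bond order, and C3-Cl8 has covered 63% of the way to its product bond order. The two forming and breaking bonds have made 44% of their change in bond order on average, and the calculation adds a synchronicity of 0.57 at the transition state. As for the look of the structure, the blind forecast that the transition state would be central holds: this is a central transition state.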